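In `CC(=O)N[CH2:5]/[CH:2]=[CH:1]\[CH:7]=[CH2:6]>>CC(=O)N/[CH:5]=[CH:2]/[CH:1]=[CH:7]\[CH3:6]` the bond to be made is H5-C6 and the bond to be broken is H5-C5. As drawn, from left to right, this step is a [1,5]-sigmatropic hydrogen shift.

The reactant is a neutral acetamide whose nitrogen bears one hydrogen and an open chain of five carbons. The chain begins at C5, a methylene carbon bonded to the amide nitrogen, to C2 and to two hydrogens, of which H5 is the one transferred. C2 and C1 are joined by a double bond, drawn with C5 and C7 cis to each other. C1 is joined to C7 by a single bond, and C7 and C6 share the second double bond of the chain. C6 is a terminal methylene carbon with two hydrogens. Three carbons, C2, C1 and C7, lie between C5 and C6, so H5 passes from one end of the chain to the other. In the same step C5-C2 rises to a double bond, C2-C1 drops to a single bond, C1-C7 rises to a double bond, and C7-C6 drops to a single bond. The acetyl group and the bond from nitrogen to C5 stand unchanged on both sides of the arrow. New in the product, an isomer of the reactant, is a methyl group at C6, which now holds the former H5. C5 keeps one hydrogen and the nitrogen. The C5-C2 double bond is drawn with the nitrogen and C1 trans, and the C1-C7 double bond with C2 and C6 cis.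

Geometries from B3LYP-D3(BJ)/def2-SVP; on them electronic energies in the gas phase, barriers from the reactant at its lowest located minimum. At B3LYP-D3(BJ)/def2-SVP this step's barrier is 30.0 kcal/mol, at ωB97M-V/def2-TZVP 34.4 kcal/mol: a move by +4.4 kcal/mol. Its class, 502 steps computed alike, has a median of +3.3 kcal/mol for that change, with eight of ten from +0.8 kcal/mol to +4.5 kcal/mol: this step lies inside that span. In eight of ten or more of these steps the class's median, added to the barrier at B3LYP-D3(BJ)/def2-SVP, gave the barrier at ωB97M-V/def2-TZVP to within 2.5 kcal/mol: on a next step of the class computed alike allow for that much. For this step too the sum came within the allowance: 33.3 kcal/mol, 1.1 kcal/mol from its barrier at ωB97M-V/def2-TZVP.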